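I start with what is drawn. The reactant is `Clc1ccc([C:2]([S:9][CH2:1][CH:3]=[CH2:7])=[CH2:4])cc1`. C2 carries three things: the chlorophenyl ring, the sulfur S9, and a double bond to the methylene C4. S9 is also bonded to C1, a methylene group. C1 is joined to C3, and C3 is doubly bonded to the terminal methylene C7. I have a vinyl unit and an allyl unit, linked through sulfur.

Now the product, `Clc1ccc([C:2](=[S:9])[CH2:4][CH2:7][CH:3]=[CH2:1])cc1`. I compare atom by atom. C4-C7 forms. S9-C1 breaks. C2-S9 rises to a double bond. C1-C3 rises to a double bond. C4-C2 drops to a single bond. C3-C7 drops to a single bond. One bond forms, one breaks, four change their order. The reacting atoms C4, C2, S9, C1, C3 and C7 make a ring of six atoms at the transition state, and its shape is a chair.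

Before any number, I note what a forecaster said who saw only the structures. The forecaster reasoned that a shift around six atoms should pass through one transition state, so it expected a passage in one stage with no intermediate. The forecaster thought that sulfur makes a long, weak bond to C1. It reasoned that cleavage of S9-C1 should therefore be easy and would run ahead of the closing of C4-C7. The forecaster argued that the aryl group on C2 would stabilise the developing thiocarbonyl and should bring the barrier down from that of an unsubstituted system. It expected the thiocarbonyl product to gain no great stability, so the transition state should be central.

Now I walk the path. I need two conventions. For the bonds, the charges are IAO charges and the bond orders are of Wiberg's kind, in the IAO basis. For the energies, barriers are counted from the minimum at the reactant end of the path; unless something else is named they are given in electronic energy, in the gas phase, at B3LYP-D3(BJ)/def2-SVP.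

I stop on the way up and look at the two ends of the ring, C4 facing C7 and S9 holding C1. 27% into the stretch of the path in which the bonds change, the electronic energy at B3LYP-D3(BJ)/def2-SVP in the gas phase stands at 14.2 kcal/mol above the minimum at the reactant end of the path; C4-C7 is 2.38 Å long (bond order 0.17), S9-C1 is 2.07 Å long (0.77).

Where is the top? The computed profile shows that the transition state comes at 46% of the stretch of the path in which the bonds change. On its position, the blind forecast that the transition state would be central holds: judged by how far the bond changes have come, the transition state is central.

How do the two bonds stand there? In the saddle-point structure, at the transition state, S9-C1 and C4-C7 are about equally far along. I check the midpoints of both. C4-C7 reaches half of its change at 48% of the stretch of the path in which the bonds change, and S9-C1 reaches half of its change at 48% of that stretch. Concerning the sequence, the blind forecast that S9-C1 would change before C4-C7 along the path stays open: the calculation does not settle it.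

How high is the top? The calculation finds a barrier of 19.0 kcal/mol in electronic energy above the minimum at the reactant end of the path at B3LYP-D3(BJ)/def2-SVP in the gas phase. A single-point energy on the same geometry yields a barrier of 25.8 kcal/mol in electronic energy above the minimum at the reactant end of the path at ωB97M-V/def2-TZVP//B3LYP-D3(BJ)/def2-SVP in the gas phase. The blind forecast of 25.0 kcal/mol for the barrier in electronic energy above the minimum at the reactant end of the path at B3LYP-D3(BJ)/def2-SVP in the gas phase came out 6.0 kcal/mol too high.

I go on to the product end and look at the same two contacts again. 97% into the stretch of the path in which the bonds change, the electronic energy at B3LYP-D3(BJ)/def2-SVP in the gas phase stands at 0.2 kcal/mol above the minimum at the reactant end of the path; C4-C7 is 1.58 Å long (bond order 0.93), S9-C1 is 2.85 Å long (0.06).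

What remains is the shape of the whole passage. The blind forecast that the path would run in one stage holds: along the path the bonds change in one stage.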